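The forecaster could see the drawn structures and the list of bonds that change, and it could see no number of the calculation. The drawing was this, with labels on the reacting atoms: `O([C@]1(O[C@@H]([C@@H]([C@@H](CO)O)O)[C@H](NC(C)=O)C=C1)[C@@]([O-:6])(OCC(F)(F)F)[NH+:1]1CCCC1)C(C)C.c1ccc[c:7](=[O:3])[nH:4]1>>[C@@H]1([C@@H](C=C[C@@](O1)([C@@](OCC(F)(F)F)([N:1]1CCCC1)[OH:6])OC(C)C)NC(C)=O)[C@@H]([C@H](O)CO)O.c1[c:7]([n:4]ccc1)[OH:3]`

The change drawn is a proton relay via 2-pyridone that turns a zwitterionic tetrahedral adduct into the neutral form.

What do the structures themselves show? In the substrate one carbon bears O6, N1, a trifluoroethoxy group and a ring carbon. O6 carries a formal negative charge. N1 sits in a five-membered ring, carries a formal positive charge and holds H1. In the pyridone, a six-membered ring, N4 holds H4 and C7 bears O3. Two bonds form, O6-H4 and H1-O3, and two break, N1-H1 and N4-H4. In the products O6 holds the former H4, O3 holds the former H1, and N1 and N4 hold neither proton.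

What did the forecaster make of this? It reasoned that charges separated on atoms bound to the same carbon were very costly. The forecaster judged that O6 was a powerful base and that the protonated N1 was a strong acid. It assumed that the reactant sat in only a shallow well. The barrier should pay mainly for moving two protons and tightening the ring.

And the transition state? The forecaster argued that the strongest driving force lay at O6. H4 should therefore be largely delivered to O6. The forecaster inferred that this transfer would build negative charge on the pyridone, and that this charge would pull H1 from N1. N1-H1 should then be stretched only moderately beyond its normal length.

Now the calculation.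

Energies and geometries stem from OrbMol v2 (a neural network potential).

Gas-phase electronic energy is meant, counted from the path's first minimum, if nothing else is said; at the reactant end the molecules lie together as one complex.

How high is the step? The computation returns a barrier that comes to 7.2 kcal/mol. The blind guess of 2.5 kcal/mol for the barrier proved 4.7 kcal/mol too low. The two sides of the step are separated by a reaction energy of 2.0 kcal/mol from start to end of the path, where the products remain together as one complex. The path was traced from a single initial conformer.

Where does H4 sit? The optimised structures have O6-H4 of length 1.35 Å in the transition structure and O6-H4 at 1.00 Å in the path's last minimum. The blind forecast of 1.12 Å for O6-H4 at the transition state turned out 0.23 Å too short. On the side of the pyridone, the geometries show an N4-H4 length of 1.04 Å at the path's reactant end and N4-H4 at 1.15 Å at the saddle.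

How far have these two bonds changed? Bond orders are of Wiberg's kind, by GFN2-xTB. The calculation gives O6-H4 with a bond order of 0.28 at the saddle beside N4-H4 with a bond order of 0.59.

What of the pyridone's oxygen? The new bond to H1 appears with H1-O3 of length 1.07 Å at the saddle and H1-O3 at 1.00 Å at the path's end. H1-O3 at the saddle point, 1.07 Å, is shorter than O6-H4, 1.35 Å. In the bond orders, the same saddle point carries H1-O3 with a bond order of 0.65 in the transition structure and O3-C7 with a bond order of 1.25.

That leaves the bond between N1 and H1. Its computed bond order gives N1-H1 with a bond order of 0.20. The optimised geometries pair N1-H1 at 1.05 Å at the reactant end with N1-H1 measuring 1.53 Å at the saddle point. The forecast of 1.18 Å for N1-H1 lay 0.35 Å too short. The potential stands in for ωB97M-V/def2-TZVPD. To agree with DFT on like steps, the energy of the saddle point was lowered by three tenths of a kcal/mol.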